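`[H]/[N:2]=[CH:8]/C.[H]/N=C\[CH:7]=O`

A methyl group sits on C8 and an aldehyde oxygen on C7 in the reaction as drawn, `[H]/[N:2]=[CH:8]/C.[H]/N=C\[CH:7]=O>>[H]/N=C\[C:7](=O)[NH:2][CH2:8]C`. The steps of one class all share one pattern of changing bonds between the same elements; in this step a carbon-hydrogen bond forms, a carbon-nitrogen bond forms, a carbon-hydrogen bond breaks and a carbon-nitrogen double bond becomes a single bond; the members are steps that start from two molecules, taken from a public data set and computed anew. Of a structure only the changing bonds, and which of them have an atom in common, decide on membership; 9 non-hydrogen atoms is the largest member's size.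

What are the two molecules? One partner is ethanimine, `[H]/[N:2]=[CH:8]/C`: N2 carries one hydrogen and is double-bonded to C8, which carries a hydrogen and the methyl group. The other is iminoacetaldehyde, `[H]/N=C\[CH:7]=O`: C7 is the aldehyde carbon, bearing its oxygen, H7 and a carbon that is double-bonded to a nitrogen with a hydrogen of its own.

Which bonds change, and between which atoms? H7 passes from C7 to C8: C7-H7 breaks and C8-H7 forms. N2-C7 forms, joining the two molecules, and C8-N2 drops to a single bond. At the saddle point the reacting atoms C7, H7, C8 and N2 form a ring of four atoms.

What is new in the product, `[H]/N=C\[C:7](=O)[NH:2][CH2:8]C`? C7 is now an amide carbon, bearing N2 in place of H7. N2 bears an ethyl group, whose methylene carbon C8 now holds the former H7.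

Gas phase, electronic energies, barriers from the separated molecules; the geometries come from B3LYP-D3(BJ)/def2-SVP. Between B3LYP/def2-SVP and B3LYP-D3(BJ)/def2-SVP this step's barrier moves by -5.0 kcal/mol: from 51.6 kcal/mol to 46.6 kcal/mol. That move has a median of -4.7 kcal/mol in its class (32 steps computed alike) and runs from -5.8 kcal/mol to -3.5 kcal/mol in eight of ten: this step lies inside that span. For a next step of this class computed alike, add the class's median to its barrier at B3LYP/def2-SVP and allow 1.2 kcal/mol either way for the barrier at B3LYP-D3(BJ)/def2-SVP: eight of ten or more of the counted steps lay inside. With nothing added this step's barriers at B3LYP/def2-SVP and at B3LYP-D3(BJ)/def2-SVP lie 5.0 kcal/mol apart; adding the median gives 46.9 kcal/mol and leaves 0.3 kcal/mol: within the allowance. The 32 steps counted include this step.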